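The forecaster's first thought was that a five-membered cyclic peroxide would open by letting go of one carbon-oxygen bond. The ring is `C[C:6]1=[C:3](N)[O:4][O:1][CH2:8]1`. It holds O1 and O4 joined to each other, C8 as a methylene group next to O1, and a double bond between C6 and C3. C6 carries a methyl group and C3 carries an amino group. The open form is `C[C:6](/[C:3](N)=[O+:4]\[O-:1])=[CH2:8]`, drawn with a positive formal charge on O4 and a negative one on O1.

What has to happen to the bonds? C8-O1 breaks. C8-C6 rises to a double bond, C3-C6 drops to a single bond, and C3-O4 rises to a double bond. The bond between the two oxygen atoms is drawn single on both sides. The five reacting atoms form a ring at the transition state.

What would help the opening? The forecaster reasoned that the amino group would push electron density through the double bond toward C8. It reasoned that this push should weaken the bond that has to go and should make the cleavage easier than in a ring without the amino group. The forecaster thought that the methyl group would add some support to the double bond growing at C6.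

What would stand against it? The forecaster argued that charges would be pulled apart with no surrounding medium to steady them. It concluded that the open form should lie above the ring in energy, and that the transition state should look like the open form. From an assisted cleavage and a costly outcome the forecaster expected a barrier of middling height, a breaking bond already stretched at the saddle point, and a position toward the product end of the path.

How long is the breaking bond? The calculation gives C8-O1 measuring 1.43 Å at the reactant end of the path and C8-O1 measuring 2.11 Å at the transition state. On this length: the forecast of 2.05 Å for C8-O1 was 0.06 Å too short, which counts as a hit. The saddle point has a single imaginary frequency of 453i cm-1.

How do the other bonds stand at that point? A word on the quantities is needed here: the charges are IAO charges and the bond orders are of Wiberg's kind, in the IAO basis, at B3LYP-D3(BJ)/def2-SVP. The calculation gives a C8-O1 bond order of 0.41 at the transition state and a C8-C6 bond order of 1.45. Beside these it gives a C3-C6 bond order of 1.29 and a C3-O4 bond order of 1.21. As for the course of the changes, along the path the bonds change in one stage.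

Where does the charge go? For the oxygen atom the calculation gives O1 with a charge of -0.21 e at the reactant end of the path and O1 with a charge of -0.39 e at the transition state. For the carbon atom it gives C8 with a charge of -0.03 e at the reactant end of the path and C8 with a charge of -0.13 e at the transition state.

How far along the path does the saddle point lie? By the bond orders, C8-O1 has covered 66% of the way to its product bond order. On the position: the blind forecast that the transition state would be late holds: the transition state is late.

What does the opening cost? The energies need their convention: unless something else is named, an energy here is an electronic energy at ωB97M-V/def2-TZVP on geometries from B3LYP-D3(BJ)/def2-SVP in the gas phase, and a barrier is counted from the minimum at the reactant end of the path. Between ring and open form the calculation gives a reaction energy in electronic energy between the minima at the two ends of the path at ωB97M-V/def2-TZVP//B3LYP-D3(BJ)/def2-SVP in the gas phase that comes to 24.3 kcal/mol. For the climb itself, the level of the geometry gives a 33.4 kcal/mol barrier in electronic energy above the minimum at the reactant end of the path at B3LYP-D3(BJ)/def2-SVP in the gas phase. A second functional on the same geometries gives a 40.4 kcal/mol barrier in electronic energy above the minimum at the reactant end of the path at M06-2X/def2-TZVP//B3LYP-D3(BJ)/def2-SVP in the gas phase. The third gives a 38.0 kcal/mol barrier in electronic energy above the minimum at the reactant end of the path at ωB97M-V/def2-TZVP//B3LYP-D3(BJ)/def2-SVP in the gas phase. On the barrier: the blind forecast of 26.0 kcal/mol for the barrier in electronic energy above the minimum at the reactant end of the path at ωB97M-V/def2-TZVP//B3LYP-D3(BJ)/def2-SVP in the gas phase was 12.0 kcal/mol too low.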